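The forecaster saw the two reactants, the product, the bonds that change and the setting of the calculation. It saw no geometry, no energy and no bond order. The reactants are `C[C:3](C)=[CH:8]N` and `C=[C:4](C)[NH:1]N`, and the product is the single molecule `C=[C:4](C)[C@@H:8](N)[C:3](C)(C)[NH:1]N`. In the reactants N1 is bonded to C4, the substituted carbon of a propenyl group, and C3 is joined to C8 by a double bond. C3 bears two methyl groups and C8 bears an amino group. In the product C4 is attached to C8 and N1 to C3. Thus C4-C8 forms, N1-C3 forms and N1-C4 breaks, while C3-C8 drops to a single bond. The reacting atoms N1, C4, C8 and C3 make up a ring of four atoms at the transition state.

The forecaster reasoned that a sigma bond adding across a pi bond in a four-centre arrangement has no favourable orbital match, so the barrier should be very high. It thought that polar assistance would help only in part. In the forecaster's view C4 with vinyl anion character could add to an iminium-like C8, but N1 would then have to act as the electrophile towards C3, a role that it judged poorly supported. The forecaster assumed that the pi system of C4 would ease the migration somewhat, yet it expected the barrier to remain very high. The forecaster argued that the exchange of bonds and the loss of conjugation in both reactants should leave only a mild release of energy. It inferred that the transition state should therefore be central. The forecaster pictured the migrating carbon C4 as a bridge between N1 and C8, so it expected N1-C4 to be clearly stretched and C4-C8 to be partly made.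

Bond orders (Wiberg, IAO basis) and IAO charges are ours, at B3LYP-D3(BJ)/def2-SVP on the geometries of the RGD1 data set. The saddle point and the energies are that set's own: electronic energies at B3LYP-D3/TZVP in the gas phase, each side as the set optimised it, each molecule on its own. The set assigned the saddle point to this reaction with a trained classifier, and it reports no path followed from it at a DFT level.

The geometry of the four-membered ring comes next. The optimised saddle point has a C4-C8 distance of 1.97 Å at the transition state. For this forming bond, the forecast of 1.95 Å for C4-C8 came out 0.02 Å too short, which counts as a hit. The bond that breaks shows an N1-C4 distance of 1.52 Å. The forecast of 1.95 Å for N1-C4 came out 0.43 Å too long. The second forming bond stands at an N1-C3 distance of 1.85 Å.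

The bond orders describe the same picture in another measure. In the ring, the bond order of C4-C8 at the transition state, 0.49, and that of N1-C3, 0.53, are about the same. The calculation finds a bond order of 0.88 for N1-C4 at the transition state and a bond order of 1.13 for C3-C8. Expressed as shares of the change between reactant and product, C4-C8 has made 50% of its change in bond order, and N1-C3 has made 54% of its change in bond order. For the third bond, N1-C4 has made 24% of its change in bond order. On average the three forming and breaking bonds stand at 42% of their change in bond order. On the character of the saddle point, the blind forecast that the transition state would be central holds: this is a central transition state.

The energies remain. The step has a -11.3 kcal/mol reaction energy. The way back meets a reverse barrier of 68.4 kcal/mol above the product. In the forward direction the computed result is a barrier of 57.1 kcal/mol above the separate reactants. Against this number, the blind forecast of 85.0 kcal/mol for the barrier came out 27.9 kcal/mol too high.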